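`CS[C:1](=[S:2])[O:7][c:3]1ccc(C(F)F)cc1`

A: Start with C1. It carries a methylthio group, a double bond to S2 and a single bond to O7. O7 sits on C3 of a six-membered aromatic ring, and the ring carbon opposite C3 bears a difluoromethyl group.

B: And the other side of the arrow?

A: The whole step as drawn is `CS[C:1](=[S:2])[O:7][c:3]1ccc(C(F)F)cc1>>CS[C:1]([S:2][c:3]1ccc(C(F)F)cc1)=[O:7]`. On the right, C1 holds O7 by a double bond and two sulfur atoms by single bonds: the methylthio sulfur and S2, which now bears the ring at C3.

B: Then which bonds change in the drawing?

A: C3-S2 forms and C3-O7 breaks. C1-S2 drops to a single bond, and O7-C1 rises to a double bond. S2 and O7 both sit on C1, so the ring moves between two neighbours of one carbon. The methylthio group and the difluoromethyl group keep their places as drawn.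

A: The step drawn here, read from left to right, is a 1,3 shift of an aryl group from oxygen to sulfur in O-aryl thiono compounds.

B: How high is the saddle point that joins these two minima? And how much of that figure belongs to the level?

A: The saddle point and the minima on both sides were optimised at B3LYP-D3(BJ)/def2-SVP, and each other level is a single point on those geometries. The setting, unless another is named: electronic energy, B3LYP-D3(BJ)/def2-SVP, the gas phase, with a barrier measured from the reactant at its lowest located minimum. For this rearrangement the calculation finds a barrier that comes to 39.4 kcal/mol in electronic energy above the reactant at its lowest located minimum at B3LYP-D3(BJ)/def2-SVP in the gas phase.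

B: Keep that method and change the basis set. What comes out?

A: One single point yields a barrier that comes to 38.7 kcal/mol in electronic energy above the reactant at its lowest located minimum at B3LYP-D3(BJ)/6-31G(d)//B3LYP-D3(BJ)/def2-SVP in the gas phase. A second single point yields a barrier that comes to 36.9 kcal/mol in electronic energy above the reactant at its lowest located minimum at B3LYP-D3(BJ)/def2-TZVP//B3LYP-D3(BJ)/def2-SVP in the gas phase.

B: And the two levels with other methods?

A: For the same saddle point there is a barrier that comes to 42.4 kcal/mol in electronic energy above the reactant at its lowest located minimum at M06-2X/6-311+G(d,p)//B3LYP-D3(BJ)/def2-SVP in the gas phase. Next comes a barrier that comes to 41.0 kcal/mol in electronic energy above the reactant at its lowest located minimum at ωB97X-D/def2-TZVP//B3LYP-D3(BJ)/def2-SVP in the gas phase.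

B: Now the two ends of the step. What lies between the reactant and the product?

A: The geometry's own level brings a reaction energy that comes to -13.8 kcal/mol in electronic energy between the reactant and the product, each at its lowest located minimum at B3LYP-D3(BJ)/def2-SVP in the gas phase. The single points bring a reaction energy that comes to -13.8 kcal/mol in electronic energy between the reactant and the product, each at its lowest located minimum at B3LYP-D3(BJ)/6-31G(d)//B3LYP-D3(BJ)/def2-SVP in the gas phase. Next stands a reaction energy that comes to -15.4 kcal/mol in electronic energy between the reactant and the product, each at its lowest located minimum at B3LYP-D3(BJ)/def2-TZVP//B3LYP-D3(BJ)/def2-SVP in the gas phase. Then comes a reaction energy that comes to -13.8 kcal/mol in electronic energy between the reactant and the product, each at its lowest located minimum at M06-2X/6-311+G(d,p)//B3LYP-D3(BJ)/def2-SVP in the gas phase. The remaining entry is a reaction energy that comes to -15.0 kcal/mol in electronic energy between the reactant and the product, each at its lowest located minimum at ωB97X-D/def2-TZVP//B3LYP-D3(BJ)/def2-SVP in the gas phase.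

B: Back to the barrier, then, level by level in the same order. What separates the first single point from the geometry's own level?

A: In electronic energy in the gas phase, the change from B3LYP-D3(BJ)/def2-SVP to B3LYP-D3(BJ)/6-31G(d)//B3LYP-D3(BJ)/def2-SVP moves the barrier, counted from the reactant at its lowest located minimum, by 0.7 kcal/mol: the two values count as about the same.

B: And the other basis set?

A: In electronic energy in the gas phase, the change from B3LYP-D3(BJ)/def2-SVP to B3LYP-D3(BJ)/def2-TZVP//B3LYP-D3(BJ)/def2-SVP lowers the barrier, counted from the reactant at its lowest located minimum, by 2.5 kcal/mol.

B: What about the two other methods?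

A: In electronic energy in the gas phase, the change from B3LYP-D3(BJ)/def2-SVP to M06-2X/6-311+G(d,p)//B3LYP-D3(BJ)/def2-SVP raises the barrier, counted from the reactant at its lowest located minimum, by 3.0 kcal/mol. For the remaining level, in electronic energy in the gas phase, the change from B3LYP-D3(BJ)/def2-SVP to ωB97X-D/def2-TZVP//B3LYP-D3(BJ)/def2-SVP raises the barrier, counted from the reactant at its lowest located minimum, by 1.6 kcal/mol.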